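On seeing `CCC#CCC` drawn beside `CC=C=C1CC1` and `[H][H]`, the forecaster thought at once of a demanding step. The labelled reaction is `C[CH2:4][C:3]#[C:9]C[CH3:6]>>C[CH:4]=[C:3]=[C:9]1C[CH2:6]1.[H][H]`. Read off the drawing, four bonds are made or lost. C4-H4 breaks at the carbon next to the triple bond. C6-H6 breaks at the methyl carbon of the other ethyl group. H6-H4 forms, which gives the hydrogen molecule. C6-C9 forms, and that new bond closes a three-membered ring on C9. The reacting atoms make up a ring of six at the transition state.

The forecaster mistook C4-H4, which is propargylic and so weakened, for a plain alkyl carbon-hydrogen bond like C6-H6, and reasoned that taking hydrogen out of such bonds should be costly, because two strong bonds would be traded for one bond between the hydrogens. It reasoned that the gain in double-bond character would only be had in the product. The forecaster argued that the two hydrogens would have to be brought within bonding reach around a stiff, straight alkyne, so that the alkyne would need to bend hard. It thought that the carbon of the methyl group would have to fold back onto the alkyne carbon in the same motion. The forecaster judged that a small ring carrying an allene carbon should be a poor place to be in energy, and that the allene would offer nothing over the alkyne. The forecaster assumed that the alkyl groups would give the carbons losing hydrogen no help. From a costly product the forecaster inferred that the transition state should look like the product. It expected a very high barrier, C4-H4 stretched well past a normal bond and the bond between the two hydrogens close to made.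

The energies at B97-D3/def2-mSVP are electronic energies in the gas phase, each side as the set optimised it, the molecules of a side together as one complex: the energies and the saddle point come from the data set of Grambow, Pattanaik and Green, which checked that the motion of the imaginary mode fits the bonds that change and reports no path followed down from the saddle point. Ours, at B3LYP-D3(BJ)/def2-SVP on the set's geometries, are the bond orders (Wiberg, IAO basis), the IAO charges and any energy named at that level.

Geometry comes before energy here. The calculation puts the four changing distances at 0.86 Å for H6-H4 and 2.08 Å for C6-C9 and 1.70 Å for C6-H6 and 1.80 Å for C4-H4 at the transition state. For reference on the breaking side, the calculation gives C4-H4 measuring 1.10 Å in the reactant and C6-H6 measuring 1.10 Å. On the forming side it gives H6-H4 measuring 0.75 Å in the products' complex and C6-C9 measuring 1.48 Å. On the two bonds to hydrogen: C4-H4 at the transition state, 1.80 Å, is longer than C6-H6, 1.70 Å.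

The bond orders tell how much of each change is in place at the saddle point. On the hydrogen side: C4-H4 has made 74% of its change in bond order at the transition state, and H6-H4 has made 66% of its change in bond order. On the methyl carbon: C6-H6 has made 68% of its change in bond order, and C6-C9 has made 39% of its change in bond order. On ring closure against hydrogen pairing: H6-H4 is further along than C6-C9 at the transition state. As an overall figure, on average the four forming and breaking bonds stand at 62% of their change in bond order at the transition state. The calculation also gives a synchronicity of 0.88 at the transition state and a single imaginary frequency of 792i cm-1. The carbon chain in between shows a C9-C3 bond order of 2.37 at the transition state and a C3-C4 bond order of 1.45. The charges on the departing hydrogens are -0.03 e on H4 and 0.02 e on H6.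

Now the energies. The calculation gives an 88.7 kcal/mol barrier above the reactant. Between the two sides it gives a reaction energy that comes to 44.6 kcal/mol. For the back reaction it gives a 44.1 kcal/mol reverse barrier above the products' complex.

That leaves the four items to check one by one. On the height of the step: the blind forecast of 115.0 kcal/mol for the barrier came out 26.3 kcal/mol too high. On the breaking bond at the carbon next to the alkyne: the blind forecast of 1.55 Å for C4-H4 at the transition state came out 0.25 Å too short. On the hydrogen pair: the forecast of 1.05 Å for H6-H4 came out 0.19 Å too long. On the look of the saddle point: the blind forecast that the transition state would be late holds: the transition state is late.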